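Question: starting from the drawn step `FC(F)(F)O/[CH:9]=[CH:6]\[CH2:2][N:5]=[N+:4]=[N-:3]>>FC(F)(F)O[C@H:9]([N:3]=[N+:4]=[N-:5])[CH:6]=[CH2:2]`, describe its transition state, its barrier and where it ends.

Of N3-C9 and N5-C2, which bond moves first along the path?

As drawn, from left to right, this step is a [3,3]-sigmatropic shift of an allylic azide (Winstein rearrangement).

The reactant has N5 bonded to C2, a methylene carbon, and the azide chain runs from N5 through N4 to the terminal N3. C2 is bonded to C6, and C6 is double-bonded to C9, which carries the trifluoromethoxy group. In the product, C9 still carries that group and now also holds N3, N5 is the terminal nitrogen of the azide, and C2 and C6 make up a vinyl group. So one bond forms, N3-C9, and one breaks, N5-C2. Within the carbon chain, C2-C6 rises to a double bond and C6-C9 drops to a single bond.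

How long are the two reacting bonds at the transition state? The saddle point shows N3-C9 at 2.14 Å and N5-C2 at 2.14 Å at the transition state. For scale, the reactant has N5-C2 measuring 1.48 Å at the reactant end of the path, and the product has N3-C9 measuring 1.46 Å at the product end of the path.

How far has each bond come? A measure is needed here: by bond order is meant the Wiberg bond order in the IAO basis, by charge the IAO charge, at B3LYP-D3(BJ)/def2-SVP. The transition state carries a bond order of 0.32 for N3-C9 at the transition state and a bond order of 0.34 for N5-C2. Within the carbon chain, the same structure has a bond order of 1.49 for C2-C6 and a bond order of 1.40 for C6-C9. Along the azide chain, it has a bond order of 1.89 for N3-N4 and a bond order of 1.92 for N4-N5.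

In terms of progress, N3-C9 has covered 33% of the way to its product bond order, and N5-C2 has covered 64% of the way to its product bond order. N5-C2 is further along than N3-C9 at the transition state. This answers the opening question: along the path N5-C2 changes before N3-C9. Along the path the bonds change in one stage, with a synchronicity of 0.68 at the transition state.

Where does this structure lie between reactant and product? The two forming and breaking bonds have made 48% of their change in bond order on average at the transition state, and this is a central transition state.

What happens to the charges on the two atoms that meet, given that C9 carries the trifluoromethoxy group? The calculation places a charge of -0.18 e on N3 at the reactant end of the path and a charge of -0.32 e on N3 at the transition state. The partner carbon has a charge of 0.04 e on C9 at the reactant end of the path and a charge of 0.14 e on C9 at the transition state.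

How high is the climb, and where does the step end? Energies are given in electronic energy at ωB97M-V/def2-TZVP//B3LYP-D3(BJ)/def2-SVP in the gas phase and a barrier is counted from the minimum at the reactant end of the path, unless something else is named. The step has a 29.0 kcal/mol barrier above the minimum at the reactant end of the path, in electronic energy at ωB97M-V/def2-TZVP//B3LYP-D3(BJ)/def2-SVP in the gas phase. It closes with a reaction energy that comes to -1.6 kcal/mol between the minima at the two ends of the path, in electronic energy at ωB97M-V/def2-TZVP//B3LYP-D3(BJ)/def2-SVP in the gas phase.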